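A: The forecaster's first thought on seeing `c1(ccc(cc1)/[C:3](=[NH+:4]/c1c(C(OC)=O)sc(Oc2ccccc2)c1C(N)=O)C)F.[cH:5]1[c:6]([nH:2]cc1)C.c1cc(ccc1)OP(Oc1ccccc1)(=O)[O-]>>O=C(c1c(Oc2ccccc2)sc(C(OC)=O)c1[NH:4][C@@:3](C)([C@H:5]1C=C[NH+:2]=[C:6]1C)c1ccc(cc1)F)N.c1cccc(OP(=O)([O-])Oc2ccccc2)c1` was that the neutral pyrrole would attack the iminium carbon with the phosphate anion as counterion.

B: The step is an addition of an indole or pyrrole to an iminium ion, with a phosphate beside both. What changes in the drawn structures?

A: C3-C5 forms. N4-C3 becomes a single bond. C5-C6 falls to a single bond, and C6-N2 rises to a double bond.

B: What would make that hard?

A: The forecaster expected C3 to be a hard target because it would become a fully substituted centre. It expected attack through the beta position to be less favourable than attack through the free alpha position. It also expected the ring to lose its aromatic character and the phosphate at N4 to temper the iminium.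

B: And what would help?

A: The forecaster reasoned that a genuine cation should be reactive, and that the electron-poor thiophene should add to this. It expected the electron-rich pyrrole to lower the barrier too, along with the phosphate stabilising the charge on N2.

B: What would that mean for the energy and the forming bond?

A: The forecaster assumed that the partners would be paired beforehand and that entropy would add little. It expected an uphill step with a dearomatised cation as product, and it inferred a fairly late transition state.

B: On what footing do the calculated energies stand?

A: Gas-phase free energy (low modes after Grimme, 298 K, 1 atm) is meant, measured from the minimum at the start of the path, where nothing else is named; in that minimum the molecules form one complex. The origin of both energies and geometries is OrbMol v2, a neural network potential.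

B: How high is the step?

A: This step carries a barrier that comes to 29.5 kcal/mol. The blind guess of 17.0 kcal/mol for the barrier lies 12.5 kcal/mol under the calculated value. The path started from a single starting conformer.

B: And the reaction energy?

A: For this step we have a reaction energy of 21.4 kcal/mol between the two end minima, with the products together as an ion pair.

B: What do the four bonds look like at the saddle point?

A: The bond orders are of Wiberg's kind, from GFN2-xTB. The saddle point has a C3-C5 bond order of 0.41 in the transition structure and an N4-C3 bond order of 1.28. Beside them stand a C5-C6 bond order of 1.21 and a C6-N2 bond order of 1.44.

B: And the length of the new bond?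

A: The calculation puts a C3-C5 distance of 1.60 Å at the path's end beside C3-C5 of length 2.06 Å in the transition state. The guess of 2.08 Å for C3-C5 is 0.02 Å longer than the calculated value. The potential aims to copy ωB97M-V in def2-TZVPD. To agree with DFT on like steps, the energy of the saddle point was raised by four tenths of a kcal/mol.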